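A pyridine ring and a pyrrole ring share a carbon-carbon edge to form the core of this molecule, and the pyrrole nitrogen carries a methyl group. Its full drawing is `Cc1c(NC(=O)c2cccc(C#N)c2)cnc2c1[c:4]([CH:7]1[CH2:5][CH2:3][N:1]([C:8](CC3CC3)=[O:9])[CH2:2][CH2:6]1)cn2C`. The pyridine ring bears a methyl group and, on the neighbouring carbon, an amide nitrogen whose carbonyl leads to a benzene ring with a nitrile group. The pyrrole carbon C4 is bonded to C7 of a piperidine ring, and the piperidine nitrogen N1 is acylated: C8 carries the oxygen O9 and a cyclopropylmethyl group.

No bond forms or breaks: this is a piperidine ring moving out of its chair. The moving atoms run C6-C2-N1-C3-C5-C7, and the bond from C7 to C6 completes the ring, with the fused core on one end of it and the acyl group on the other. Energies and geometries were obtained with OrbMol v2 (a neural network potential).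

The drawing leaves several matters open. What shapes does the piperidine ring take at the two ends of the path? Where does the fused core stand in the starting form? How far does the ring pucker along the way? Does N1 keep its geometry, and does the acyl group turn about N1-C8?

From the chair the ring moves to a twist-boat. The chair is the one in which C4 on C7 is equatorial. The potential stands in for ωB97M-V with def2-TZVPD. The ring's puckering amplitude moves from 0.56 Å through 0.63 Å at the transition state to 0.78 Å. The total of the bond angles around N1 goes from about 360° in the chair to 360° in the transition state and to about 360° in the twist-boat. The tilt about N1-C8, counted from flat, is about 0° at the saddle.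

What, then, does the passage cost in energy? Energies are gas-phase electronic energy, counted from the starting form. The path up to the saddle point carries a barrier of 7.0 kcal/mol. The path was followed from a single initial conformer. The end lies 4.3 kcal/mol above the start. The twist-boat is held in its well by a return barrier of 2.7 kcal/mol. This is the first leg of a ring inversion; the way on to the other chair was not computed.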